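`CCC(=O)[C:2]1=[CH:1][CH2:9][S:10](=O)(=O)[CH2:7][CH:6]=[C:8]1C`

The sulfonyl sulfur S10 and its two methylene neighbours, C9 and C7, are the atoms to read first in `CCC(=O)[C:2]1=[CH:1][CH2:9][S:10](=O)(=O)[CH2:7][CH:6]=[C:8]1C>>CCC(=O)/[C:2]([CH:1]=[CH2:9])=[C:8](\C)[CH:6]=[CH2:7].O=[S:10]=O`. As drawn, from left to right, this step is a cheletropic loss of sulfur dioxide from a 2,7-dihydrothiepine 1,1-dioxide to a hexa-1,3,5-triene whose middle double bond is cis along the chain. In the triene that forms, the chain runs cis through the middle double bond, so the two other groups on that bond, one of them a methyl group, stand cis to each other; whether the bond is labelled E or Z depends only on the priority ranks of its groups. The reactant `CCC(=O)[C:2]1=[CH:1][CH2:9][S:10](=O)(=O)[CH2:7][CH:6]=[C:8]1C` is a seven-membered ring of six carbons and one sulfur. S10 bears two oxygens and is bonded to C9 and C7. C9 is joined to C1 and C7 to C6, and C1 and C6 each carry one hydrogen. C1 is double-bonded to C2, and C6 is double-bonded to C8. C2 bears the propanoyl group, attached through its carbonyl carbon, and C8 bears a methyl group; a single bond joins C2 to C8. Two bonds break, C9-S10 and C7-S10, and this frees S10 with its two oxygens as sulfur dioxide, `O=S=O`. C1-C2 and C8-C6 each drop to a single bond. C9-C1, C6-C7 and C2-C8 each rise to a double bond. The open chain `[CH2:7]=[CH:6]/[C:8](C)=[C:2](\[CH:1]=[CH2:9])C(=O)CC` ends in the methylene carbons C9 and C7, and its new double bond C2-C8 carries the propanoyl group and C1 on C2, the methyl group and C6 on C8. One level throughout, B3LYP-D3(BJ)/def2-SVP, geometries and harmonic frequencies included; 298.15 K, an ideal gas at 1 atm; in this class one molecule passes through the saddle point; each barrier is taken from the reactant at its lowest located minimum. To the electronic barrier are added the changes in zero-point energy and thermal enthalpy and the entropy term, which is minus the temperature times the change in entropy. The electronic barrier of this step, 24.3 kcal/mol, becomes 20.3 kcal/mol in free energy: the correction amounts to -4.0 kcal/mol. A lone molecule gives up neither its translation nor much of its rotation on the way up, so the entropy term stays small: -2.0 kcal/mol. -4.0 kcal/mol is the median correction over 109 of the class's steps, and -4.7 kcal/mol to -3.1 kcal/mol holds four in five of them; the step told here lies inside that range. Taking 4.0 kcal/mol off the electronic barrier of each of these steps gave the one in free energy to within 0.9 kcal/mol in at least four cases in five: the margin to keep. For this step the median correction gives 20.3 kcal/mol, the computed barrier 20.3 kcal/mol: a gap of 0.0 kcal/mol, inside the margin. With the geometries unchanged, a better level, ωB97M-V/def2-TZVP, gives this step an electronic barrier of 41.4 kcal/mol.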